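`CC[C:8](=[O:7])/[CH:3]=[C:4](/C)[O:5][C:6](=O)CC>>CC/[C:8]([O:7][C:6](=O)CC)=[CH:3]/[C:4](C)=[O:5]`

`CC[C:8](=[O:7])/[CH:3]=[C:4](/C)[O:5][C:6](=O)c1ccc(Cl)cc1>>CC/[C:8]([O:7][C:6](=O)c1ccc(Cl)cc1)=[CH:3]/[C:4](C)=[O:5]`

Read from left to right, both reactions drawn here are of one class: each is a 1,5-shift of an acyl group between the two oxygens of an enol ester of a 1,3-dicarbonyl compound.

The single change between the two structures lies on C6, the carbonyl carbon of the acyl group: the ethyl member, the reaction drawn at the top, carries an ethyl group on this atom, and the 4-chlorophenyl member carries a 4-chlorophenyl ring, joined to C6 through a ring carbon. The rest of the reactant is common to both. C8 bears an ethyl group of the skeleton, which does not vary, and the ketone oxygen O7. C3 carries one hydrogen and is joined by a double bond to C4. C4 bears a methyl group and the enol oxygen O5, which is also the ester oxygen bound to C6. In each reaction the bond O7-C6 forms and the bond O5-C6 breaks. The varied group therefore sits directly on the atom that gains one bond and loses another. Along the chain between the two oxygens, O7-C8 drops to a single bond, C8-C3 rises to a double bond, C3-C4 drops to a single bond and C4-O5 rises to a double bond. Each product is again an enol ester: O7 carries the acyl group, C8 is now the enol carbon, and C4, with its methyl group, is a ketone carbon bearing O5.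

Each structure is the one optimised in the gas phase, with the solvent model added by a single-point calculation; no lower barrier is named where the two lie within 1.0 kcal/mol; the barriers are given in electronic energy, all of them at B3LYP-D3(BJ)/def2-SVP; both members' barriers are counted from the reactant at its lowest located minimum. For the ethyl member the barrier in the gas phase is 13.2 kcal/mol, for the 4-chlorophenyl member it is 15.4 kcal/mol; the ethyl member's is the lower by 2.2 kcal/mol. In a conductor-like polarizable continuum model of toluene the barrier is 13.5 kcal/mol for the ethyl member and 15.4 kcal/mol for the 4-chlorophenyl member; the ethyl member's is the lower by 1.9 kcal/mol. With the change of medium the ethyl member's barrier moves by +0.3 kcal/mol and the 4-chlorophenyl member's by 0.0 kcal/mol; the gap, the 4-chlorophenyl member's barrier less the ethyl member's, goes from +2.2 kcal/mol to +1.9 kcal/mol: a move of 0.3 kcal/mol. Among 311 counted pairs that 235 reactions of the class form, a gap moves by 0.2 kcal/mol in the median where a barrier moves by 0.3 kcal/mol (sizes alone), and by 0.5 kcal/mol or less in eight pairs of ten; 175 of the pairs have a gap that is called in the gas phase: in the conductor-like model of toluene the order is kept in 158 of these, turned round in none and too close to call in 17; this pair is one of those counted. For a further pair of this class, the gap in the conductor-like model of toluene is estimated as the gap in the gas phase, plus or minus 0.5 kcal/mol in eight cases of ten; the barriers themselves move somewhat further: 0.3 kcal/mol in the median against 0.2 kcal/mol, less than twice as far; none of these numbers says how accurate the continuum model is. This pair's own move of the gap, 0.3 kcal/mol, lies within the 0.5 kcal/mol that covers eight cases of ten; the ethyl member has the lower barrier in the gas phase and in the conductor-like model of toluene alike: the order holds.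

How often such an estimate holds was counted on some computed cases of the class; for further cases it may hold less often.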